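`CC(C)OC[C:6]#[CH:4].C[S:7][OH:3]`

Three bonds are at issue in this step: C4-H3 and C6-S7 have to form, and O3-H3 has to break. The reaction as drawn is `CC(C)OC[C:6]#[CH:4].C[S:7][OH:3]>>CC(C)OC[C:6](=[CH2:4])[S@@:7](C)=[O:3]`. The step drawn here, read from left to right, is a syn addition of a sulfenic acid to an alkyne over five centres, giving the vinyl sulfoxide.

On the left stand two molecules. The alkyne has its triple bond between C4 and C6. C4 is the terminal carbon and bears a hydrogen of its own, and C6 carries a methylene group that is tied through an ether oxygen to an isopropyl group. The sulfenic acid has a methyl group on S7, and S7 is bonded to O3, which holds H3. On the right stands one molecule. The former H3 is now bonded to C4, which has become a methylene end with two hydrogens. S7 is bonded to C6 and still carries its methyl group, and O3 remains on S7 as the oxygen of the sulfoxide. C4-C6 is drawn triple on the left and double on the right, and O3-S7 is drawn single on the left and double on the right. So H3 changes partners, from O3 to C4, and S7 gains C6 as a new partner.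

For the numbers that come next, energies are given in electronic energy at B3LYP-D3(BJ)/def2-SVP in the gas phase and a barrier is counted from the complex of the two partners, unless something else is named. Bond orders are Wiberg bond orders in the IAO basis. The atoms to watch along the path are H3 and S7, with their distances to C4 and C6. At 2% of the stretch of the path in which the bonds change, the electronic energy at B3LYP-D3(BJ)/def2-SVP in the gas phase is 6.9 kcal/mol above the complex of the two partners, with C4-H3 at 1.97 Å (bond order 0.06), C6-S7 at 2.78 Å (0.08), O3-H3 at 0.99 Å (0.80).

Where does the transition state lie? The transition state comes at 52% of the stretch of the path in which the bonds change. How high does it stand? The calculation gives a 13.6 kcal/mol barrier in electronic energy above the complex of the two partners at B3LYP-D3(BJ)/def2-SVP in the gas phase. Alongside it stands a 16.3 kcal/mol barrier in electronic energy above the complex of the two partners at ωB97M-V/def2-TZVP//B3LYP-D3(BJ)/def2-SVP in the gas phase. How far have the three forming and breaking bonds come at that point? The three forming and breaking bonds have made 36% of their change in bond order at the transition state, on average: by that measure (under 40% early, over 60% late) it is early; where it lies on the way, in per cent of the stretch, is another measure. The path runs in one stage.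

Do O3-H3 and C4-H3 change together or one after the other? Along the path O3-H3 and C4-H3 change together. And how do these two bonds stand at the transition state? At the transition state, O3-H3 and C4-H3 are about equally far along. Where along the path does each of the three bonds reach the middle of its change? C4-H3 has made half of its change by 58% of the stretch of the path in which the bonds change, C6-S7 has made half of its change by 55% of that stretch, and O3-H3 has made half of its change by 58% of that stretch.

The three bonds to look at next are C4-H3, C6-S7 and O3-H3. At 97% of the stretch of the path in which the bonds change, the electronic energy at B3LYP-D3(BJ)/def2-SVP in the gas phase is 13.5 kcal/mol below the complex of the two partners, with C4-H3 at 1.10 Å (bond order 0.88), C6-S7 at 1.99 Å (0.76), O3-H3 at 1.94 Å (0.05). The path goes on beyond the point at 97% of that stretch: the energy there is still 5.8 kcal/mol above the minimum at the product end of the path. The step has a reaction energy that comes to -19.3 kcal/mol in electronic energy between the minima at the two ends of the path at B3LYP-D3(BJ)/def2-SVP in the gas phase. Oxidised sulfur needs a larger basis than def2-SVP. This step's reaction energy is better taken from ωB97M-V/def2-TZVP, which on the same geometries gives -26.4 kcal/mol.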